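In `[H]/N=[CH:6]/[N:9](C)/[N:5]=[N:1]\[H]>>[H]/N=[CH:6]/[N+:5](=[N:1]/[H])[N-:9]C`, C6-N5 forms. In the same step, N9-C6 breaks. Read from the drawing, the carbon C6 leaves N9 for the neighbouring N5, while the methyl group stays on N9 and the hydrogen stays on N1. C6 keeps its double bond to the unlabelled nitrogen. N9-N5 is drawn as a single bond on both sides of the arrow, and N5-N1 as a double bond on both sides. The formal charges differ: the reactant as drawn carries none, and the product has a positive charge on N5 and a negative charge on N9. At the saddle point, C6, N9 and N5 form a three-membered ring, and N5-N1 lies outside it.

That saddle point and the minima on both sides were optimised at B3LYP-D3(BJ)/def2-SVP in the gas phase, and every other level in this discussion is a single point on those geometries. What such a comparison can show is how far the numbers for this one saddle point differ from level to level; a judgement on which level is right lies outside it. How high is the barrier at the level of the geometry? What does a change of level do to that number? And what becomes of the energy between the two ends of the path? The level is B3LYP-D3(BJ)/def2-SVP in the gas phase and the energies are given in electronic energy, unless something else is named; a barrier is counted from the minimum at the reactant end of the path.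

The shifts come before the barriers themselves. The first level to consider is B3LYP/def2-SVP, which carries the basis set of the optimisation. In electronic energy in the gas phase, the change from B3LYP-D3(BJ)/def2-SVP to B3LYP/def2-SVP//B3LYP-D3(BJ)/def2-SVP moves the barrier, counted from the minimum at the reactant end of the path, by 0.4 kcal/mol, which counts as about the same. The second is M06-2X/def2-TZVP, with another functional and another basis set. In electronic energy in the gas phase, the change from B3LYP-D3(BJ)/def2-SVP to M06-2X/def2-TZVP//B3LYP-D3(BJ)/def2-SVP moves the barrier, counted from the minimum at the reactant end of the path, by 0.2 kcal/mol, which counts as about the same.

With those shifts in hand, the barriers can be read in the same order, beginning from the level of the geometry. The barrier in electronic energy above the minimum at the reactant end of the path in the gas phase, always with the saddle point and the minima on both sides as optimised at B3LYP-D3(BJ)/def2-SVP, comes to 72.2 kcal/mol at B3LYP-D3(BJ)/def2-SVP, 71.8 kcal/mol at B3LYP/def2-SVP and 72.0 kcal/mol at M06-2X/def2-TZVP.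

Now the energy between the two ends of the path, taken over the three levels in the same order. The calculation returns a reaction energy in electronic energy between the minima at the two ends of the path at B3LYP-D3(BJ)/def2-SVP in the gas phase that comes to 23.7 kcal/mol. Next stands a reaction energy in electronic energy between the minima at the two ends of the path at B3LYP/def2-SVP//B3LYP-D3(BJ)/def2-SVP in the gas phase that comes to 23.6 kcal/mol. Closing the series comes a reaction energy in electronic energy between the minima at the two ends of the path at M06-2X/def2-TZVP//B3LYP-D3(BJ)/def2-SVP in the gas phase that comes to 25.3 kcal/mol.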